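How does the four-membered ring of this nitro compound open, and how high is the climb on the way?

Good question. The place to begin is the reactant end of the path, with the ring closed and each bond as drawn. Here is the whole reaction, with labels on the reacting atoms: `C[C@@H:8]1[O:4][CH:3]=[C:2]1[N+](=O)[O-]>>C/[CH:8]=[C:2](\[N+](=O)[O-])[CH:3]=[O:4]`. As drawn, from left to right, this step is a four-electron ring opening of a 2H-oxete.

Let us read the left side slowly. The drawn ring has four members. Walking round it, we go from O4 to C3, from C3 to C2, from C2 to C8 and from C8 back to O4. C3 and C2 share the ring's double bond. C2 carries the nitro group, and C8 carries the methyl group and one hydrogen. Now the right side. The ring is gone, and the chain runs from C8 through C2 to C3 and on to O4. O4-C8 breaks. O4-C3 rises to a double bond. C2-C8 rises to a double bond. C3-C2 drops to a single bond. The nitro group stays on C2 on both sides, and the methyl group stays on C8.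

Two conventions come next, and they hold for the rest of my answer. The level is B3LYP-D3(BJ)/def2-SVP in the gas phase and the energies are given in electronic energy, unless something else is named; a barrier is counted from the minimum at the reactant end of the path. Also, by bond order is meant the Wiberg bond order in the IAO basis.

O4-C8 is the one bond on our list that breaks, and we watch it along the path. Look at O4 and C8 on the computed path, where at 27% of the stretch of the path in which the bonds change the electronic energy at B3LYP-D3(BJ)/def2-SVP in the gas phase is 14.8 kcal/mol above the minimum at the reactant end of the path, with O4-C8 at 1.81 Å (bond order 0.70).

How high is the climb to the transition state? The calculation gives a barrier in electronic energy above the minimum at the reactant end of the path at B3LYP-D3(BJ)/def2-SVP in the gas phase that comes to 19.0 kcal/mol. Beside it stands a barrier in electronic energy above the minimum at the reactant end of the path at ωB97M-V/def2-TZVP//B3LYP-D3(BJ)/def2-SVP in the gas phase that comes to 22.3 kcal/mol.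

What shape does the whole path have? The path runs in one stage.

Where on the stretch does O4-C8 reach the midpoint of its change? O4-C8 reaches half of its change at 54% of the stretch of the path in which the bonds change.

Does the transition state stand nearer the reactant side, nearer the product side, or between them? Judged by how far the bond changes have come, the transition state is central.

Where does the transition state lie on this stretch? The transition state comes at 53% of the stretch of the path in which the bonds change. Look at O4-C8 once more: at 53% of the stretch of the path in which the bonds change the electronic energy at B3LYP-D3(BJ)/def2-SVP in the gas phase is 19.0 kcal/mol above the minimum at the reactant end of the path, with O4-C8 at 2.02 Å (bond order 0.48).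

At 53% of that stretch the path is not yet at its end: the energy there lies 43.8 kcal/mol above the minimum at the product end of the path. Over the whole step, the calculation gives a -24.8 kcal/mol reaction energy in electronic energy between the minima at the two ends of the path at B3LYP-D3(BJ)/def2-SVP in the gas phase.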